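Let us write down the bonds that have to change. The diene `CO/[CH:7]=[CH:9]/[CH:5]=[CH:2]/C` meets its partner `C/[CH:3]=[CH:8]/[N+](=O)[O-]`, two bonds have to form between them, and no bond breaks outright. C2-C5 drops to a single bond. C9-C7 drops to a single bond. C3-C8 drops to a single bond. C5-C9 rises to a double bond. On the board, C2 carries a methyl group and C7 a methoxy group, while C3 carries a methyl group and C8 the nitro group.

The fork lies in how the ends pair up. One pairing makes C2-C8 and C7-C3, and we draw it as `CO/[CH:7]=[CH:9]/[CH:5]=[CH:2]/C.C/[CH:3]=[CH:8]/[N+](=O)[O-]>>CO[C@@H:7]1[CH:9]=[CH:5][C@H:2](C)[C@@H:8]([N+](=O)[O-])[C@@H:3]1C`. That drawing is path 4, which goes by an exo transition state. Path 3 makes the same two bonds by an endo transition state and leads to `CO[C@@H:7]1[CH:9]=[CH:5][C@H:2](C)[C@H:8]([N+](=O)[O-])[C@H:3]1C`. The other pairing makes C2-C3 and C7-C8, and we draw it as `CO/[CH:7]=[CH:9]/[CH:5]=[CH:2]/C.C/[CH:3]=[CH:8]/[N+](=O)[O-]>>CO[C@@H:7]1[CH:9]=[CH:5][C@H:2](C)[C@@H:3](C)[C@@H:8]1[N+](=O)[O-]`. That drawing is path 1, which goes endo. Path 2 makes the same two bonds, goes exo and leads to `CO[C@H:7]1[CH:9]=[CH:5][C@@H:2](C)[C@@H:3](C)[C@@H:8]1[N+](=O)[O-]`. On all four paths the reacting atoms form a ring of six atoms at the transition state. Every product is a six-membered ring of carbons with C5-C9 as its double bond.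

We have three questions for the board. How far has each new bond come at each transition state? How high does each barrier stand? Can the four paths be told apart?

For the bonds we need a measure: the bond orders are of Wiberg's kind, in the IAO basis, at B3LYP-D3(BJ)/def2-SVP. Take path 4: C2-C8 has made 31% of its change in bond order at the transition state of path 4, and C7-C3 has made 43% of its change in bond order. Now we need heights as well, and energies are given in electronic energy at ωB97M-V/def2-TZVP//B3LYP-D3(BJ)/def2-SVP in the gas phase, unless something else is named, and a barrier is counted from the separated molecules. For this exo saddle point the calculation gives a barrier on path 4 of 15.9 kcal/mol in electronic energy above the separated molecules at ωB97M-V/def2-TZVP//B3LYP-D3(BJ)/def2-SVP in the gas phase.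

Take path 3 next: C2-C8 has made 34% of its change in bond order at the transition state of path 3, and C7-C3 has made 41% of its change in bond order. This saddle point stands at a barrier on path 3 of 17.1 kcal/mol in electronic energy above the separated molecules at ωB97M-V/def2-TZVP//B3LYP-D3(BJ)/def2-SVP in the gas phase.

We turn to the other pairing. Here C2-C3 has made 51% of its change in bond order at the transition state of path 1, and C7-C8 has made 19% of its change in bond order. The endo saddle point comes to a barrier on path 1 of 14.9 kcal/mol in electronic energy above the separated molecules at ωB97M-V/def2-TZVP//B3LYP-D3(BJ)/def2-SVP in the gas phase.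

Then the exo one: C2-C3 has made 50% of its change in bond order at the transition state of path 2, and C7-C8 has made 18% of its change in bond order. Its height comes out as a barrier on path 2 of 14.5 kcal/mol in electronic energy above the separated molecules at ωB97M-V/def2-TZVP//B3LYP-D3(BJ)/def2-SVP in the gas phase.

Now we set the four side by side. The barrier in electronic energy above the separated molecules at ωB97M-V/def2-TZVP//B3LYP-D3(BJ)/def2-SVP in the gas phase of path 2 and that of path 1 lie 0.4 kcal/mol apart, which counts as about the same. In the computed energies, path 2 and path 1 lie too close to name a winner. Next we hold path 4 against path 2: going from path 4 to path 2 lowers the barrier in electronic energy above the separated molecules at ωB97M-V/def2-TZVP//B3LYP-D3(BJ)/def2-SVP in the gas phase by 1.4 kcal/mol, from 15.9 kcal/mol to 14.5 kcal/mol. Path 3 goes on the same line: going from path 3 to path 2 lowers the barrier in electronic energy above the separated molecules at ωB97M-V/def2-TZVP//B3LYP-D3(BJ)/def2-SVP in the gas phase by 2.6 kcal/mol, from 17.1 kcal/mol to 14.5 kcal/mol. Across the series we are looking at a range of 2.6 kcal/mol between the lowest and the highest value of the barrier in electronic energy above the separated molecules at ωB97M-V/def2-TZVP//B3LYP-D3(BJ)/def2-SVP in the gas phase in the series.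

What sets the transition states apart? We ask how evenly the two new bonds have come along on each path. In rising order of the synchronicity at the transition state: path 2, 0.53, and path 1, 0.55, about the same; path 4, 0.84; path 3, 0.90. Which bond is further along in the pairing of C2 with C3? At the transition state of path 1, C2-C3 is further along than C7-C8, and at the transition state of path 2, C7-C8 is less advanced than C2-C3. And where do the saddle points lie along the way? The transition state is early in all four paths.

That leaves the products. In rising order of the reaction energy in electronic energy between the separate, relaxed molecules of the two sides at ωB97M-V/def2-TZVP//B3LYP-D3(BJ)/def2-SVP in the gas phase: path 4, -43.9 kcal/mol; path 2, -42.2 kcal/mol, and path 3, -41.5 kcal/mol, about the same; path 1, -40.4 kcal/mol. Does the reaction energy go along with the barrier here? Among the four paths, in two of the three pairs that differ in both, the lower barrier in electronic energy above the separated molecules at ωB97M-V/def2-TZVP//B3LYP-D3(BJ)/def2-SVP in the gas phase goes with the higher reaction energy between the separate, relaxed molecules of the two sides, in the other one with the lower: the two do not go one way together; in one further pair the barrier differs though the reaction energy does not.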